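You start with the drawing, and with the groups that stand at its reacting atoms: `C[C:8]#[N+:9][N-:7]c1ccccc1.C[C:4]#[C:6]C=O>>C[c:8]1[n:9][n:7](-c2ccccc2)[c:6](C=O)[c:4]1C`. The step drawn here, read from left to right, is a 1,3-dipolar cycloaddition of a nitrile imine to an alkyne. Take the left-hand molecule, `C[C:8]#[N+:9][N-:7]c1ccccc1`, the nitrile imine. Where does it react? It reacts at the two ends of its chain of three atoms, C8 and N7. C8 carries a methyl group. N7 carries a phenyl ring and a formal negative charge. The formal positive charge stands on N9, the middle atom of the chain, and C8-N9 is drawn as a triple bond. What about the partner, `C[C:4]#[C:6]C=O`, the alkyne? Its reacting atoms are C4 and C6, the two carbons of its triple bond. C4 carries a methyl group, and C6 carries an aldehyde group. What do you find on the right? You find one molecule, `C[c:8]1[n:9][n:7](-c2ccccc2)[c:6](C=O)[c:4]1C`, and it shows two new bonds. C8-C4 forms between the two methyl-bearing carbons. N7-C6 forms between the phenyl-bearing nitrogen and the aldehyde-bearing carbon. Which bonds are gone? As drawn, none of the bonds between these atoms breaks. C4-C6 and C8-N9, each a triple bond on the left, are ring bonds on the right. The formal charges of the left-hand side are absent from the product as drawn. How many atoms does the new ring hold? It holds five, two of them neighbouring nitrogens. A single level serves throughout, B3LYP-D3(BJ)/def2-SVP in the gas phase, for geometries and harmonic frequencies too; the class is one in which two molecules become one; each reaction energy is the difference between the separate, relaxed molecules of the two sides: what the product side has, less what the reactant side has. In electronic energy the reaction energy is -106.9 kcal/mol, with zero-point energy -101.4 kcal/mol: this step's correction comes to +5.5 kcal/mol. Zero-point energy is what vibrations hold even at absolute zero; one molecule made from two has more vibrations than the two had together. Leaving the class aside and counting all 22,029 computed steps in which two molecules become one, none larger than 28 non-hydrogen atoms, the median correction is +4.5 kcal/mol, four in five from +3.4 kcal/mol to +5.6 kcal/mol; so a step of no known class is estimated by its electronic reaction energy plus 4.5 kcal/mol, with 1.1 kcal/mol as the margin. That count is mostly of cycloadditions, though, and a whole class of any kind can lie outside its margin. Narrowed to this class (384 counted steps) the median correction is +5.8 kcal/mol and four in five fall between +5.3 kcal/mol and +7.0 kcal/mol; this step lies inside that range. The class's rule gives a further step's reaction energy with zero-point energy as its electronic reaction energy plus 5.8 kcal/mol, give or take 1.2 kcal/mol, that range's farthest reach from its median; the margins told here describe the correction's spread, not the reaction energy's accuracy. On this step, by the count of molecules alone, -106.9 kcal/mol plus 4.5 kcal/mol gives -102.4 kcal/mol, 1.0 kcal/mol from the computed -101.4 kcal/mol: inside the count's margin of 1.1 kcal/mol. Worked with the class's median, -106.9 kcal/mol plus 5.8 kcal/mol comes to -101.1 kcal/mol, 0.3 kcal/mol from the computed -101.4 kcal/mol, inside the class's margin of 1.2 kcal/mol; on this step the class's rule is the closer of the two.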